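At the transition state of this step, how long are the bond being made and the bond being lost, and how high is the barrier?

The step as drawn is `c1c(-c2ccccc2)c2c(cc1)c(n[c:3](n2)[Cl:7])NCc1ncccc1.[O-:6][c:1]1ccc(cc1)F>>[Cl-:7].[O:6]([c:1]1ccc(cc1)F)[c:3]1nc(NCc2ncccc2)c2c(c(-c3ccccc3)ccc2)n1`. What happens here is an attack of an anion at an aromatic carbon that carries a halogen.

The structures settle which bonds are involved: C3-O6 forms and Cl7-C3 breaks. In the substrate, `c1cc(CNc2n[c:3](nc3c2cccc3-c2ccccc2)[Cl:7])ncc1`, C3 is bonded to Cl7 and to two ring nitrogens. One of those nitrogens is bonded to the ring carbon that carries the amine nitrogen with its pyridylmethyl group, and a phenyl group is bonded to a carbon of the fused benzene ring. In the 4-fluorophenoxide, `c1c[c:1]([O-:6])ccc1F`, O6 bears the negative charge and is bonded to C1, and fluorine stands para to C1. In the products, O6 is bonded to both C1 and C3, and Cl7 is chloride.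

Three things remain open. How close are O6 and Cl7 to C3 in the transition state? How do the bond orders stand there, including that of C1-O6, which is drawn single on both sides? And which partner gives up charge?

For comparison with the saddle point, the calculation shows Cl7-C3 of length 1.75 Å at the path's start. The computed saddle point shows lengths of 1.83 Å for C3-O6 and 1.79 Å for Cl7-C3 at the saddle. Throughout, bond orders (Wiberg) and charges are from GFN2-xTB. The same structure carries a bond order of 0.46 for C3-O6 at the transition state and a bond order of 0.89 for Cl7-C3. Beside them stands a bond order of 1.24 for C1-O6. On the question of charge, the 4-fluorophenoxide has given up charge at the saddle point, and the substrate has taken up charge at the saddle point.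

Now the height of the barrier. The source of energies and coordinates is a neural network potential named OrbMol v2. The zero is the two partners' complex, with gas-phase electronic energy, save where noted. The step has a 14.1 kcal/mol barrier. Its overall balance is a -37.8 kcal/mol reaction energy, between the path's two minima, with the products together as one complex. The path was traced from one starting conformer. The potential was trained to match ωB97M-V in def2-TZVPD. A fit to DFT on similar steps lowered the energy of the saddle point by three tenths of a kcal/mol.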